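The bonds to be made and broken can all be read off this reaction: `COC[C:3]1=[CH:1][C:6](=O)[C@H:2]1F>>COC/[C:3]([CH:1]=[C:6]=O)=[CH:2]/F`. Which bond is lost? C6-C2 breaks, the single bond between the carbonyl carbon and the carbon that bears fluorine. Is any link made between atoms that were apart? None is: everything else happens along bonds already present. C6-C1 rises to a double bond, C3-C2 rises to a double bond, and C1-C3 drops to a single bond.

Now walk round the reactant with me. It is a cyclobutenone, a four-membered ring of carbons. C3 carries the methoxymethyl group and is double-bonded to C1, which bears one hydrogen. C1 is joined to C6, the carbonyl carbon. C6 is joined to C2, which bears fluorine and one hydrogen and is a stereocentre as drawn, and C2 is bonded back to C3.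

What do you get once C6-C2 breaks? You get an open chain, with no ring left. Follow the atoms along it. C2 is an alkene carbon that bears fluorine, double-bonded to C3. C3 keeps the methoxymethyl group and is singly bonded to C1. C1 is double-bonded to C6. C6 keeps its oxygen, so C6 has a double bond on each side, and that end of the chain is a ketene. The stereocentre at C2 is gone, and the product is drawn with one fixed geometry about the C3-C2 double bond. One molecule goes in and one comes out, with the same atoms and no formal charge on either side, so this is an isomerisation in a single drawn step.

What does it cost to reach the saddle point of this ring opening?

Energies are electronic, at B3LYP-D3(BJ)/def2-SVP; the barrier is counted from the minimum at the reactant end of the path; each number in a solvent rests on single points at the gas-phase geometries and is set against the gas phase; 0.5 kcal/mol or less counts as about the same. The calculation finds a barrier of 33.5 kcal/mol in the gas phase for this ring opening. With the conductor-like model, acetonitrile raises the barrier by 1.7 kcal/mol; toluene raises it by 0.9 kcal/mol. With SMD, acetonitrile raises the barrier by 2.3 kcal/mol; toluene raises it by 1.6 kcal/mol. Between the conductor-like model and SMD the barrier differs most for toluene: by 0.7 kcal/mol, SMD's being the higher. By charge is meant the IAO charge. The labelled atoms are C1, C2, C3 and C6, the carbons of the ring as drawn, and the bonds that change at them are C6-C2, which breaks, and C6-C1, C3-C2 and C1-C3, which change in order. The labelled atoms bear about as much charge, whatever its sign, at the transition state as at the reactant end of the path. Of every 100 steps computed alike whose labelled atoms bear about as much charge, signs aside, at the transition state, acetonitrile in the conductor-like model lowers the barrier in 48, leaves it about the same in 35 and raises it in 17: this step is one of the 17 with the higher barrier; in SMD acetonitrile raises this step's barrier.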